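Reaction for today: `[N:5]1(CCN(c2c3c(ccc2)cco3)CC1)C(C)C.C=C[CH2:8][Br:7]>>[CH2:8]([N+:5]1(C(C)C)CCN(c2cccc3ccoc23)CC1)C=C.[Br-:7]`.

The forecaster pictured N5 attacking C8 from the back and pushing out bromide. It reasoned that two neutral partners would be turning into an ammonium cation and a bromide anion. The forecaster argued that nothing around them would stabilise the charge appearing between them. That should push the barrier up.

The forecaster argued that several features would pull the barrier down again. Bromide should leave easily. The neighbouring vinyl group should lend its pi system to C8 as that carbon turns trigonal. N5 should be a basic, electron-rich nitrogen. The large aryl framework should help absorb the positive charge. The attraction within the ion pair should help near the saddle point. The forecaster judged the aryl-bearing nitrogen too remote to matter much. Against all this, the isopropyl group and the ring methylenes should hinder the approach to C8.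

For the geometry, the forecaster reasoned that this hindrance would keep N5-C8 somewhat longer than with a small amine. Much of the charge transfer should be complete at the transition state. The forecaster inferred that C8-Br7 would be stretched well beyond its normal length.

Back to the drawing. N5 carries the isopropyl group and belongs to a six-membered ring with a second nitrogen, which bears the fused aryl group. C8 carries Br7 and is joined to the vinyl group. N5-C8 forms and C8-Br7 breaks, and in the product N5 bears a formal positive charge beside a bromide ion.

The change drawn is a halide displacement at carbon by a tertiary amine.

Behind both geometries and energies stands a neural network potential, OrbMol v2.

For the energies, counting starts at the two partners' complex, with gas-phase free energy (298 K, 1 atm, low modes after Grimme), unless said otherwise.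

How high is the step? The calculation arrives at a barrier of 33.2 kcal/mol. The blind guess of 23.0 kcal/mol for the barrier came out 10.2 kcal/mol too low. One starting conformer lies behind the barrier.

Now the geometry, bond by bond. The product has an N5-C8 separation of 1.52 Å at the path's product end. Then the saddle point shows N5-C8 measuring 1.97 Å in the transition state. The forecast of 2.07 Å for N5-C8 was 0.10 Å too long.

The charges and the Wiberg bond orders were computed with GFN2-xTB. The computed structure shows a bond order of 0.38 for N5-C8 in the transition state, beside a bond order of 0.41 for C8-Br7.

On the bond to bromine, the reactant shows C8-Br7 at 1.96 Å in the path's first minimum. The saddle point stands at a C8-Br7 distance of 2.61 Å in the transition structure. The forecast of 2.55 Å for C8-Br7 was 0.06 Å too short. The potential stands in for ωB97M-V in def2-TZVPD.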